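What the forecaster thought on seeing the structures was that a saturated carbon would have to change partners, and that this should be the costly part. Let us put the two reactants on the board: `N[CH:5]([OH:3])[CH2:2]O` and `[H]/[N:4]=[N:7]/[H]`. The products are `O[CH2:2][NH:7][NH2:4]` and `N[CH:5]=[O:3]`. Reading the drawings, we see that H3-O3 breaks and N4-H3 forms, that C2-C5 breaks and C2-N7 forms. The reacting atoms are O3, H3, N4, N7, C2 and C5.

Now the reasoning toward the barrier. The forecaster argued that breaking a carbon-carbon sigma bond while a saturated carbon migrates to nitrogen should be expensive. It reasoned that the amino group on C5 would help the developing carbonyl, and that the hydroxyl group on C2 would support positive charge on the migrating carbon. The forecaster judged that a carbon transfer of this kind should nevertheless cost much more than a hydrogen transfer to the same partner.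

Then the geometry. The forecaster assumed that the nitrogen of the second reactant would be only weakly basic until C2 begins to bond to N7. The hydrogen was therefore expected to sit stretched away from O3 but not handed over. The forecaster thought that C2 should loosen considerably from C5 before it could bond to N7.

As to the look of the transition state, the forecaster reasoned that the energy released would argue for an early one. It thought that the stretched carbon-carbon bond and the partly moved hydrogen should point to a central one, and that the second argument should weigh more.

The saddle point and the energies are the RGD1 data set's: electronic energies at B3LYP-D3/TZVP in the gas phase, each side as the set optimised it, each molecule on its own. The set assigned the saddle point to this reaction with a trained classifier and reports no path followed from it at a DFT level. Bond orders (Wiberg, IAO basis) and IAO charges are ours, at B3LYP-D3(BJ)/def2-SVP on the set's geometries.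

We go round the ring of six reacting atoms at the saddle point, beginning with the hydrogen. The optimised structure has H3-O3 at 1.72 Å at the transition state, with N4-H3 at 1.05 Å. On the oxygen side of that hydrogen, the forecast of 1.15 Å for H3-O3 is 0.57 Å shorter than the calculated value. The bond orders there come out as a bond order of 0.12 for H3-O3 and a bond order of 0.77 for N4-H3.

Next the carbon that changes partners. In the calculation we find C2-C5 at 2.16 Å. The forecast of 2.10 Å for C2-C5 is 0.06 Å shorter than the calculated value and counts as a hit. Toward its new partner the same carbon shows C2-N7 at 2.48 Å, and a bond order of 0.24 for C2-N7.

How far has each bond come? For the hydrogen pair, H3-O3 stands at 86% of its change in bond order, and N4-H3 stands at 84% of its change in bond order. For the carbon pair, C2-C5 stands at 51% of its change in bond order, and C2-N7 stands at 23% of its change in bond order. Over the whole set, the four forming and breaking bonds have made 61% of their change in bond order on average. Where this places the saddle point between the two sides: the blind forecast that the transition state would be central does not hold: this is a late transition state.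

The energies remain. For the reaction as a whole the computed result is a -28.5 kcal/mol reaction energy. The way back faces a 66.6 kcal/mol reverse barrier above the separate products. In the forward direction there is a 38.1 kcal/mol barrier above the separate reactants. For this height, the blind forecast of 40.0 kcal/mol for the barrier lies 1.9 kcal/mol over the calculated value and counts as a hit.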